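What does exchanging the cyanomethyl group of `[CH2:2]=[CH:6]CC#N` for the cyclopropyl group of `C=CC1CC1` do to the exo addition of the dipole `C/[N:7]=[N+:4](\C)[N-:1]C(=O)C(F)(F)F` across the alkene, and how do the two transition states compare?

In the dipole, N1 carries the trifluoroacetyl group and a formal negative charge, N4 carries a methyl group and a formal positive charge, and N7 carries a methyl group. In the alkene, C2 is a bare methylene end and C6 holds the group that varies. Two bonds form, N7-C6 and N1-C2, and these close a ring of five atoms. As drawn, C6-C2 drops to a single bond and N7-N4 drops to a single bond, while the formal charges on N4 and N1 disappear in the neutral ring. The varied group therefore sits directly on an atom that gains a bond.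

The forecaster reasoned that the trifluoroacetyl group would make the dipole electron-poor and that the dipole would react with the filled orbital of the alkene. The forecaster expected positive character to develop at C6. A cyclopropyl group on C6 was thought to conjugate with the alkene through its bent ring bonds, raising the filled orbital and stabilising that positive character. The forecaster expected the cyanomethyl group to withdraw electron density inductively, lowering the filled orbital and destabilising that character. The forecaster concluded that the cyclopropyl member would have the lower barrier and guessed at the size of the gap.

Unless something else is named, an energy here is an electronic energy at ωB97M-V/def2-TZVP on geometries from B3LYP-D3(BJ)/def2-SVP in the gas phase, and a barrier is counted from the separated molecules. The order of the two barriers: the blind forecast that the cyclopropyl member would have the lower barrier does not hold: the barrier in electronic energy above the separated molecules at ωB97M-V/def2-TZVP//B3LYP-D3(BJ)/def2-SVP in the gas phase for the cyclopropyl member, 10.1 kcal/mol, is higher than that for the cyanomethyl member, 8.8 kcal/mol. The blind forecast of 2.5 kcal/mol for the gap by which the cyclopropyl member would lie below the other, both barriers taken in electronic energy above the separated molecules at ωB97M-V/def2-TZVP//B3LYP-D3(BJ)/def2-SVP in the gas phase, came out 3.8 kcal/mol too large. In the direct comparison, the barrier in electronic energy above the separated molecules at ωB97M-V/def2-TZVP//B3LYP-D3(BJ)/def2-SVP in the gas phase of the cyanomethyl member lies 1.3 kcal/mol below that of the cyclopropyl member.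

The bond to ask about next is N7-C6, the new bond at C6. For the progress of the bonds, the bond orders are of Wiberg's kind, in the IAO basis, at B3LYP-D3(BJ)/def2-SVP. The two members are about the same in the N7-C6 distance, the share of its change in bond order that N7-C6 has made and the share of its change in bond order that N1-C2 has made, all at the transition state. The other new bond, N1-C2, ends at C2, the neighbour of C6. Here, N1-C2 at the transition state of the cyclopropyl member, 2.14 Å, is longer than that bond at the transition state of the cyanomethyl member, 2.09 Å. Within the cyanomethyl member, N1-C2 at the transition state of the cyanomethyl member, 2.09 Å, is shorter than N7-C6, 2.13 Å, and at the transition state of the cyanomethyl member, N7-C6 and N1-C2 are about equally far along. Within the cyclopropyl member, N7-C6 at the transition state of the cyclopropyl member, 2.14 Å, and N1-C2, 2.14 Å, are about the same, and at the transition state of the cyclopropyl member, N7-C6 and N1-C2 are about equally far along. On the position of the saddle point along the path, the transition state is early in both members.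

At the end of the step stands the closed ring, and the reaction energy in electronic energy between the separate, relaxed molecules of the two sides at ωB97M-V/def2-TZVP//B3LYP-D3(BJ)/def2-SVP in the gas phase for the cyanomethyl member, -47.1 kcal/mol, is lower than that for the cyclopropyl member, -44.4 kcal/mol. Last, the barrier in electronic energy above the separated molecules at B3LYP-D3(BJ)/def2-SVP in the gas phase for the cyclopropyl member, 2.4 kcal/mol, is higher than that for the cyanomethyl member, 1.3 kcal/mol.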